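How high is the barrier of the step `O=C(C(F)(F)F)[C:2]1=[CH:1][CH2:9][O:7][S@:3](=O)[CH2:6]1>>O=C(C(F)(F)F)[C:2]([CH:1]=[CH2:9])=[CH2:6].O=[S:3]=[O:7]`, and what does its transition state look like?

The forecaster could see the structures, the bonds that change, the level and the medium, and it could see no number of the calculation. Those structures show a six-membered ring made of C2, C1, C9, O7, S3 and C6. C1 and C2 share the double bond of the ring, C2 bears the trifluoroacetyl group, and S3 bears a second oxygen outside the ring. Two bonds break, C6-S3 and C9-O7. C6-C2 and C1-C9 rise to double bonds, C2-C1 drops to a single bond, and O7-S3 rises to a double bond. The products are the diene `C=CC(=C)C(=O)C(F)(F)F` and sulfur dioxide, `O=S=O`. As drawn, from left to right, this step is a retro-hetero-Diels-Alder loss of sulfur dioxide from a sultine to a diene.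

The forecaster reasoned that the two new pi bonds should form by simple redistribution as the sigma bonds stretch. The forecaster thought the trifluoroacetyl group should conjugate with the incipient diene. It expected this to stabilize the product side and the transition state to a lesser degree. The forecaster reasoned that the release of a small gas and the gain in conjugation should temper the barrier in free energy. The forecaster assumed that the carbon-sulfur bond would be the longer and weaker of the two. It thought the electron-poor ketone should make the ring carbons a little less willing to release electron density toward sulfur. The forecaster reasoned that the carbon-sulfur bond should lead the way; it expected the carbon-oxygen bond to lag. On that reasoning each bond would have its own stretched length at the transition state. The forecaster judged that both bonds should be stretched a good part of the way toward rupture. It concluded that the transition state would be central.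

The answer starts with the geometry of the saddle point. Along the carbon-sulfur bond the calculation has a C6-S3 distance of 1.85 Å at the reactant end of the path and a C6-S3 distance of 2.31 Å at the transition state. The forecast of 2.45 Å for C6-S3 came out 0.14 Å too long, which counts as a hit. The other breaking bond runs from a C9-O7 distance of 1.42 Å at the reactant end of the path to a C9-O7 distance of 1.98 Å at the transition state. As for this second distance, the forecast of 2.05 Å for C9-O7 came out 0.07 Å too long, which counts as a hit.

The bond orders are of Wiberg's kind, in the IAO basis and the charges are IAO charges, at B3LYP-D3(BJ)/def2-SVP. How far have the bonds come at this saddle point? The bond order of C6-S3 at the transition state, 0.40, and that of C9-O7, 0.39, are about the same. The two carbon-carbon bonds of the new diene stand at a C6-C2 bond order of 1.38 at the transition state and a C1-C9 bond order of 1.42, with a C2-C1 bond order of 1.37 for the ring bond between them. The sulfur-oxygen bond of the departing fragment has an O7-S3 bond order of 1.13. C6-S3 has covered 54% of the way to its product bond order, and C9-O7 has covered 59% of the way to its product bond order. By this measure and by how far each bond has stretched, the guess that the carbon-sulfur bond would lead does not hold. On average the two breaking bonds stand at 57% of their change in bond order. On the place of this saddle point along the path, the blind forecast that the transition state would be central holds: this is a central transition state.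

The charges come next, each beside the value of the same atom in the reactant. S3 carries a charge of 1.25 e on S3 at the reactant end of the path and a charge of 1.27 e on S3 at the transition state. O7 pairs a charge of -0.56 e on O7 at the reactant end of the path with a charge of -0.65 e on O7 at the transition state. For C6 the two values are a charge of -0.41 e on C6 at the reactant end of the path and a charge of -0.34 e on C6 at the transition state. C9 shows a charge of -0.06 e on C9 at the reactant end of the path and a charge of -0.12 e on C9 at the transition state.

What remains is the height of the climb. Barriers are counted from the minimum at the reactant end of the path; unless something else is named they are given in free energy (low modes after Grimme, 1 atm), in the gas phase, at ωB97M-V/def2-TZVP//B3LYP-D3(BJ)/def2-SVP. The transition state computed for this step is the exo one. Across the whole step the calculation places a 2.0 kcal/mol reaction energy in free energy (low modes after Grimme, 1 atm) between the minima at the two ends of the path at ωB97M-V/def2-TZVP//B3LYP-D3(BJ)/def2-SVP in the gas phase. For the climb itself, the path has a barrier in free energy (low modes after Grimme, 1 atm) above the minimum at the reactant end of the path at ωB97M-V/def2-TZVP//B3LYP-D3(BJ)/def2-SVP in the gas phase that comes to 26.6 kcal/mol. The blind forecast of 22.0 kcal/mol for the barrier in free energy (low modes after Grimme, 1 atm) above the minimum at the reactant end of the path at ωB97M-V/def2-TZVP//B3LYP-D3(BJ)/def2-SVP in the gas phase came out 4.6 kcal/mol too low.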